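I start with what is drawn. The reactant is `C=[C:6]([O:7]O)/[C:3](C)=[N:4]/C`. C6 carries three things: a terminal methylene group, the hydroperoxy oxygen O7, and the imine carbon C3. C3 carries a methyl group and is doubly bonded to N4. N4 carries its own methyl group. O7 is bonded to a second oxygen that ends in a hydrogen.

Now the product, `C=[C:6]1[N:4](C)[C:3]1(C)[O:7]O`. I see a ring of three atoms: C6, N4 and C3. The methylene group still hangs on C6. The hydroperoxy group now sits on C3, next to the methyl group.

I list the changes. C6-N4 forms. C3-O7 forms. C6-O7 breaks. C3-N4 drops to a single bond. With labels the whole step is `C=[C:6]([O:7]O)/[C:3](C)=[N:4]/C>>C=[C:6]1[N:4](C)[C:3]1(C)[O:7]O`. The four atoms C6, O7, C3 and N4 make up the ring of reacting atoms at the transition state.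

What would one expect from the structures alone? The forecaster reasoned that the lone pair on N4 is the natural attacker on C6. It therefore expected C6-N4 to begin changing before C6-O7. The forecaster pictured the oxygen moving over only once the ring was largely closed, so that the path would run in two stages through a single transition state. The forecaster judged the product to be above the reactant in energy, and it concluded that the transition state should be late. The forecaster thought that closing a small ring against conjugation while shifting a heavy peroxy group should cost a very high barrier.

Now I walk the path. I fix my conventions: barriers are counted from the minimum at the reactant end of the path; unless something else is named they are given in electronic energy, in the gas phase, at B3LYP-D3(BJ)/def2-SVP. Also, by bond order is meant the Wiberg bond order in the IAO basis, by charge the IAO charge.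

I look at the start of the stretch, at the three bonds around C6 and C3. There, 1% into the stretch of the path in which the bonds change, the electronic energy at B3LYP-D3(BJ)/def2-SVP in the gas phase stands at 44.8 kcal/mol above the minimum at the reactant end of the path; C6-N4 is 2.14 Å long (bond order 0.06), C3-O7 is 2.21 Å long (0.04), C6-O7 is 1.50 Å long (0.91).

Next I want the top of the path. Where does it lie? In the calculation, the transition state comes at 42% of the stretch of the path in which the bonds change. The climb to it comes out as a barrier of 94.3 kcal/mol in electronic energy above the minimum at the reactant end of the path at B3LYP-D3(BJ)/def2-SVP in the gas phase. A second level on the same geometry yields a barrier of 99.1 kcal/mol in electronic energy above the minimum at the reactant end of the path at ωB97M-V/def2-TZVP//B3LYP-D3(BJ)/def2-SVP in the gas phase. On the height, the blind forecast of 45.0 kcal/mol for the barrier in electronic energy above the minimum at the reactant end of the path at B3LYP-D3(BJ)/def2-SVP in the gas phase lies 49.3 kcal/mol under the calculated value.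

As to where the saddle point sits among the bond changes: the blind forecast that the transition state would be late does not hold: judged by how far the bond changes have come, the transition state is central.

I move on, just past the top. What to look at now is O7, which stands between its old carbon and its new one. Here, 50% into the stretch of the path in which the bonds change, the electronic energy at B3LYP-D3(BJ)/def2-SVP in the gas phase stands at 91.8 kcal/mol above the minimum at the reactant end of the path; C6-N4 is 1.68 Å long (bond order 0.70), C3-O7 is 2.11 Å long (0.28), C6-O7 is 2.07 Å long (0.19).

Do the bonds change one after the other? For the new carbon-oxygen bond against the ring closure, along the path C3-O7 lags behind C6-N4. Against the old carbon-oxygen bond, along the path C3-O7 lags behind C6-O7.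

That leaves the ring closure against the departure of oxygen. The blind forecast that C6-N4 would change before C6-O7 along the path has the numbers leaning against it: the bond orders just past the top put C6-O7 ahead, though the lead is not wide enough on every measure for a firm call.

One question remains, the number of stages. The computed path settles it: the forecast that the path would run in two stages does not hold: the path runs in one stage.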